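`CC(=O)[N-:4][N+:9](C)=[CH2:6].CNC(=O)[CH:7]=[CH2:2]>>CNC(=O)[C@H:7]1[N:4](C(C)=O)[N:9](C)[CH2:6][CH2:2]1`

`CC(=O)[N-:4][N+:9](C)=[CH2:6].C1CC1[CH:7]=[CH2:2]>>CC(=O)[N:4]1[N:9](C)[CH2:6][CH2:2][C@@H:7]1C1CC1`

One class holds both reactions shown: taken from left to right as drawn, either one is a 1,3-dipolar cycloaddition of an azomethine imine to an alkene.

The single change between the two reactions is the group on C7: a methylcarbamoyl group in the methylcarbamoyl member, a cyclopropyl group in the cyclopropyl member. The methylcarbamoyl group is bonded to C7 through its carbonyl carbon, the cyclopropyl group through a ring carbon. On the left-hand side of each reaction stand two molecules. One is the same azomethine imine in both members: N4, with a formal negative charge and an acetyl group, is bonded to N9, with a formal positive charge and a methyl group, and N9 is double-bonded to the methylene carbon C6. The other is the alkene, whose double bond joins the terminal carbon C2 to C7. On the right-hand side of each reaction stands one molecule with a five-membered ring. Its ring atoms are N4, N9, C6, C2 and C7, and the formal charges are gone. C6-C2 and N4-C7 are the new bonds. C6-N9 drops to a single bond, and C2-C7 drops to a single bond. The changed group stands on C7 on both sides: on an alkene carbon on the left, on the ring carbon between C2 and N4 on the right. That places it on an atom whose bonds change.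

Lower means further towards the negative; at 1.0 kcal/mol or less apart, two reaction energies are too close to call; a reaction energy is, for both members, the difference between the separate, relaxed molecules of the two sides, left-hand side subtracted from right-hand side; in the solvent model no structure is relaxed again: reactants and products stand as optimised in the gas phase; neither the kind of energy nor the level changes: each number is an electronic reaction energy at B3LYP-D3(BJ)/def2-SVP.

The reaction energies in the gas phase are -55.3 kcal/mol (the methylcarbamoyl member) and -48.9 kcal/mol (the cyclopropyl member): a difference of 6.4 kcal/mol, and the methylcarbamoyl member lies lower.

In a conductor-like polarizable continuum model of toluene the methylcarbamoyl member shows a reaction energy of -51.3 kcal/mol, the cyclopropyl member one of -46.8 kcal/mol; the methylcarbamoyl member's reaction energy is the lower of the two, by 4.5 kcal/mol.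

Subtracting the methylcarbamoyl member's reaction energy from the cyclopropyl member's gives the energy of a formal exchange: the cyclopropyl member's reaction forwards, the methylcarbamoyl member's backwards.

Between the gas phase and the conductor-like model of toluene the shifts in reaction energy are +4.0 kcal/mol for the methylcarbamoyl member, +2.1 kcal/mol for the cyclopropyl member; the difference between the two changes by 1.9 kcal/mol, from +6.4 kcal/mol to +4.5 kcal/mol.

Within the class (113 counted pairs from 146 reactions), by size, reaction energies shift by 2.3 kcal/mol in the median and differences change by 0.5 kcal/mol; eight in ten differences change by no more than 0.8 kcal/mol; 82 pairs can be ranked in the gas phase, and in the conductor-like model of toluene the ranking is unchanged in 75, reversed in none and lost, as too close, in 7; this pair was itself counted.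

For a pair of the class that was not counted, the difference in the gas phase serves as the estimate in the conductor-like model of toluene, to within 0.8 kcal/mol eight times out of ten; of the 82 ranked pairs the ranking survives in 75; for a single reaction energy the median shift is 2.3 kcal/mol, two times the difference's 0.5 kcal/mol or more; the 0.8 kcal/mol reflects how the differences scatter, not how accurate the continuum model is.

This pair's own difference changes by 1.9 kcal/mol between the two settings, outside the rule's 0.8 kcal/mol; the ranking is the same both times: the methylcarbamoyl member lies lower in the gas phase and in the conductor-like model of toluene.

How often such an estimate holds was counted on some computed cases of the class; for further cases it may hold less often.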